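Look first at the structures, and you can read off most of what we need: `O=[C:9]=[CH:2]/[CH:4]=[C:5](/c1cccc(Cl)c1)[CH:1]=[CH2:6]>>O=[C:9]1[CH2:6][CH:1]=[C:5](c2cccc(Cl)c2)[CH:4]=[CH:2]1`. C9 is the ketene carbon, double-bonded to oxygen and to C2, and it holds no hydrogen. C6 is the methylene end of a vinyl group, attached through C1 to C5. C5 carries the chlorophenyl ring. C2 and C4 each hold one hydrogen and link the ketene to C5.

As drawn, from left to right, this step is a six-electron ring closure of a dienylketene to a cyclohexa-2,4-dienone.

What has to change? C9-C6 forms, and this new bond closes the ring. Nothing breaks as drawn. C9-C2, C4-C5 and C1-C6 each drop to a single bond, while C2-C4 and C5-C1 each rise to a double bond. That leaves you with open questions. How far has the new bond come at the transition state? Have the other bonds moved with it? Does charge shift between the two ends as they meet?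

By bond order is meant the Wiberg bond order in the IAO basis, by charge the IAO charge, at B3LYP-D3(BJ)/def2-SVP.

Now go to the saddle point. The two ends stand at a C9-C6 distance of 2.20 Å at the transition state, against a C9-C6 distance of 1.53 Å at the product end of the path. The new bond shows a C9-C6 bond order of 0.28 at the transition state, and C9-C6 has made 28% of its change in bond order. What about the rest of the chain? Two of its bonds show a C2-C4 bond order of 1.31 and a C5-C1 bond order of 1.22. The other three show a C9-C2 bond order of 1.44, a C4-C5 bond order of 1.48 and a C1-C6 bond order of 1.61.

And the charges? For the ketene carbon, the calculation has 0.45 e on C9 at the reactant end of the path and 0.40 e on C9 at the transition state. At the methylene end you find -0.28 e on C6 at the reactant end of the path and -0.32 e on C6 at the transition state.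

Where does this put the saddle point on the path? The transition state is early, and the path has a single stage.

How high is the climb? Barriers are counted from the minimum at the reactant end of the path; unless something else is named they are given in electronic energy, in the gas phase, at ωB97M-V/def2-TZVP//B3LYP-D3(BJ)/def2-SVP. For this ring closure the calculation gives a barrier of 10.7 kcal/mol in electronic energy above the minimum at the reactant end of the path at ωB97M-V/def2-TZVP//B3LYP-D3(BJ)/def2-SVP in the gas phase. And where does the step end? It ends with a reaction energy of -28.7 kcal/mol in electronic energy between the minima at the two ends of the path at ωB97M-V/def2-TZVP//B3LYP-D3(BJ)/def2-SVP in the gas phase.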